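As drawn, the reactant `[H]/N=C\[NH:4][O:1][CH2:8]O` carries three groups around its reacting atoms. N4 bears one hydrogen, the carbon of the imine unit, and O1. O1 in turn is tied to the methylene carbon C8, and C8 holds a hydroxyl group besides its two hydrogens. In the product `[H]/N=C\[N@@H+:4]([O-:1])[CH2:8]O` the same methylene carbon stands on N4, which now has four substituents and a formal positive charge, while O1 remains on N4 alone and carries a formal negative charge. Reading the two drawings against each other, C8-O1 breaks and C8-N4 forms; the hydroxymethyl group passes from oxygen to the neighbouring nitrogen, and the bond between N4 and O1 is drawn single on both sides. The imine part and the hydroxyl group appear unchanged.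

Two questions are open for such a shift between adjacent atoms. How high is the barrier, and how does the charge-separated product stand in energy against the neutral reactant? A third concerns the method: what do other levels give for the same stationary points? The convention comes before any number: the level is B3LYP-D3(BJ)/def2-SVP in the gas phase and the energies are given in electronic energy, unless something else is named; a barrier is counted from the minimum at the reactant end of the path.

For the saddle point and its two minima, the optimisation yields a barrier in electronic energy above the minimum at the reactant end of the path at B3LYP-D3(BJ)/def2-SVP in the gas phase that comes to 68.7 kcal/mol. The step between the two minima has a reaction energy in electronic energy between the minima at the two ends of the path at B3LYP-D3(BJ)/def2-SVP in the gas phase that comes to 21.1 kcal/mol.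

The other two levels enter as single points. The first of them delivers a barrier in electronic energy above the minimum at the reactant end of the path at M06-2X/def2-TZVP//B3LYP-D3(BJ)/def2-SVP in the gas phase that comes to 71.3 kcal/mol, and with it a reaction energy in electronic energy between the minima at the two ends of the path at M06-2X/def2-TZVP//B3LYP-D3(BJ)/def2-SVP in the gas phase that comes to 20.0 kcal/mol. As for the shift, set against B3LYP-D3(BJ)/def2-SVP, M06-2X/def2-TZVP//B3LYP-D3(BJ)/def2-SVP raises the barrier, counted from the minimum at the reactant end of the path, by 2.6 kcal/mol, both in electronic energy in the gas phase.

The second single point assigns to the step a barrier in electronic energy above the minimum at the reactant end of the path at ωB97M-V/def2-TZVP//B3LYP-D3(BJ)/def2-SVP in the gas phase that comes to 68.7 kcal/mol. Its companion value is a reaction energy in electronic energy between the minima at the two ends of the path at ωB97M-V/def2-TZVP//B3LYP-D3(BJ)/def2-SVP in the gas phase that comes to 19.5 kcal/mol. Set against B3LYP-D3(BJ)/def2-SVP, ωB97M-V/def2-TZVP//B3LYP-D3(BJ)/def2-SVP moves the barrier, counted from the minimum at the reactant end of the path, by 0.0 kcal/mol, which counts as about the same, both in electronic energy in the gas phase.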